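`CC[n:9]1[n:4][c:2](-c2ccc(C(C)=O)cc2)[o:1][c:5]1=O`

A: Start with the ring as drawn. C2 carries the aryl ring, and that ring has an acetyl group para to C2. N9 carries the ethyl group. C5 bears the exocyclic carbonyl oxygen, O1 sits between C2 and C5, and N4 joins C2 to N9.

B: And the step itself?

A: Here is the step as drawn: `CC[n:9]1[n:4][c:2](-c2ccc(C(C)=O)cc2)[o:1][c:5]1=O>>CC[N-:9][N+:4]#[C:2]c1ccc(C(C)=O)cc1.O=[C:5]=[O:1]`. As drawn, from left to right, this step is a loss of carbon dioxide from a 1,3,4-oxadiazol-2(3H)-one to a nitrile imine.

B: Which bonds change in the drawing?

A: Two ring bonds break, C2-O1 and N9-C5. C2-N4 rises to a triple bond, and C5-O1 rises to a double bond. The organic product has a formal negative charge on N9 and a formal positive charge on N4.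

B: What would one expect from the structures alone, with no energy in hand?

A: The forecaster reasoned that the ring was a stable carbamate-like system and that two sigma bonds had to stretch at once. The forecaster concluded that the barrier should be high.

B: And the far end of the step?

A: The forecaster reasoned that carbon dioxide would keep the step from being strongly uphill, but it thought that the nitrile imine was a high-energy dipole. The forecaster expected a clearly endothermic step in electronic energy.

B: Then let us fix the convention for the count.

A: The level is ωB97M-V/def2-TZVP//B3LYP-D3(BJ)/def2-SVP in the gas phase and the energies are given in electronic energy, unless something else is named; a barrier is counted from the reactant at its lowest located minimum. The calculation finds a barrier of 61.0 kcal/mol in electronic energy above the reactant at its lowest located minimum at ωB97M-V/def2-TZVP//B3LYP-D3(BJ)/def2-SVP in the gas phase. As to that climb, the blind forecast of 38.0 kcal/mol for the barrier in electronic energy above the reactant at its lowest located minimum at ωB97M-V/def2-TZVP//B3LYP-D3(BJ)/def2-SVP in the gas phase lies 23.0 kcal/mol under the calculated value.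

B: And counted from the reactant end of the path?

A: There the saddle point stands at a barrier of 61.0 kcal/mol in electronic energy above the minimum at the reactant end of the path at ωB97M-V/def2-TZVP//B3LYP-D3(BJ)/def2-SVP in the gas phase.

B: What do other levels give on the same geometries?

A: The barrier in electronic energy above the reactant at its lowest located minimum in the gas phase, always with the saddle point and the minima on both sides as optimised at B3LYP-D3(BJ)/def2-SVP, comes to 54.7 kcal/mol at B3LYP-D3(BJ)/def2-SVP, 51.8 kcal/mol at B3LYP-D3(BJ)/def2-TZVP, 58.8 kcal/mol at M06-2X/6-311+G(d,p), 59.3 kcal/mol at PBE0-D3(BJ)/def2-TZVP and 61.0 kcal/mol at ωB97M-V/def2-TZVP.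

B: Measured against the level of the geometries themselves?

A: In electronic energy in the gas phase, the change from B3LYP-D3(BJ)/def2-SVP to B3LYP-D3(BJ)/def2-TZVP//B3LYP-D3(BJ)/def2-SVP lowers the barrier, counted from the reactant at its lowest located minimum, by 2.9 kcal/mol. In electronic energy in the gas phase, the change from B3LYP-D3(BJ)/def2-SVP to M06-2X/6-311+G(d,p)//B3LYP-D3(BJ)/def2-SVP raises the barrier, counted from the reactant at its lowest located minimum, by 4.1 kcal/mol. In electronic energy in the gas phase, the change from B3LYP-D3(BJ)/def2-SVP to PBE0-D3(BJ)/def2-TZVP//B3LYP-D3(BJ)/def2-SVP raises the barrier, counted from the reactant at its lowest located minimum, by 4.6 kcal/mol.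

B: Where does the step lead?

A: The path has a reaction energy of 49.0 kcal/mol in electronic energy between the minima at the two ends of the path at ωB97M-V/def2-TZVP//B3LYP-D3(BJ)/def2-SVP in the gas phase. The same path has a reaction energy of 42.5 kcal/mol in electronic energy between the minima at the two ends of the path at B3LYP-D3(BJ)/def2-SVP in the gas phase. The step also has a reaction energy of 54.5 kcal/mol in electronic energy between the separate, relaxed molecules of the two sides at ωB97M-V/def2-TZVP//B3LYP-D3(BJ)/def2-SVP in the gas phase. The blind forecast of 18.0 kcal/mol for the reaction energy in electronic energy between the separate, relaxed molecules of the two sides at ωB97M-V/def2-TZVP//B3LYP-D3(BJ)/def2-SVP in the gas phase lies 36.5 kcal/mol under the calculated value.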